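`FC(F)[C:7](=[CH2:4])[N-:5][N+:2]#[C:6]c1ccccc1`

I have to make C6-C4. I write the step down with its labels: `FC(F)[C:7](=[CH2:4])[N-:5][N+:2]#[C:6]c1ccccc1>>FC(F)[C:7]1=[N:5][N:2]=[C:6](c2ccccc2)[CH2:4]1`. The step drawn here, read from left to right, is a 1,5-electrocyclisation of an N-vinyl nitrile imine.

Now I read the left side. C6 carries the phenyl ring and is triply bonded to N2. N2 bears the positive charge and N5 the negative one. N5 is joined to C7. C7 carries the difluoromethyl group and a double bond to the methylene end, C4. So the atoms run in an open chain: C4, C7, N5, N2, C6. C4 and C6 are its two ends, and joining them closes a ring.

Now the right side. The product as drawn has a five-membered ring, and it is drawn neutral. C6-C4 is the new bond. N5-C7 rises to a double bond. C7-C4 drops to a single bond. C6-N2 is drawn triple on the left and double on the right. Every pair of atoms bonded on the left stays bonded on the right. C6 keeps its phenyl ring. C7 keeps its difluoromethyl group, and C4 keeps its two hydrogens.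

That is the bookkeeping done. C6-C4 is the bond I will watch along the path.

I fix my terms now. Energies are given in electronic energy at B3LYP-D3(BJ)/def2-SVP in the gas phase, unless something else is named, and a barrier is counted from the minimum at the reactant end of the path. Also, by bond order is meant the Wiberg bond order in the IAO basis, by charge the IAO charge. The path runs in one stage.

I put my eye on C4 and C6. In the calculation, 1% into the stretch of the path in which the bonds change, the electronic energy at B3LYP-D3(BJ)/def2-SVP in the gas phase stands at 12.8 kcal/mol above the minimum at the reactant end of the path; C6-C4 is 2.76 Å long (bond order 0.12).

Where does the transition state lie? The transition state comes at 34% of the stretch of the path in which the bonds change.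

How far has the bond change come there? Judged by how far the bond change has come at the transition state, 28% (under 40% early, over 60% late), the transition state is early; the per cent of the stretch says where it lies on the way, which is another measure.

How high is the barrier? The calculation gives a 17.8 kcal/mol barrier in electronic energy above the minimum at the reactant end of the path at B3LYP-D3(BJ)/def2-SVP in the gas phase. The same saddle point carries a 14.2 kcal/mol barrier in electronic energy above the minimum at the reactant end of the path at ωB97M-V/def2-TZVP//B3LYP-D3(BJ)/def2-SVP in the gas phase.

Where on the stretch is the new bond between C4 and C6 half changed? C6-C4 is half changed at 50% of the stretch of the path in which the bonds change.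

I go back to C4 and C6 once more. On the computed path, 76% into the stretch of the path in which the bonds change, the electronic energy at B3LYP-D3(BJ)/def2-SVP in the gas phase stands at 3.4 kcal/mol below the minimum at the reactant end of the path; C6-C4 is 1.92 Å long (bond order 0.83).

Still, the point at 76% of that stretch is not the path's end: its energy stands 35.7 kcal/mol above the minimum at the product end of the path. The step comes to a -39.1 kcal/mol reaction energy in electronic energy between the minima at the two ends of the path at B3LYP-D3(BJ)/def2-SVP in the gas phase. On the same geometries the more reliable ωB97M-V/def2-TZVP gives this step a reaction energy of -50.2 kcal/mol.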